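`Cl[C:2]([CH:6]=[CH2:9])=[CH2:7].COC(=O)[C:5](F)=[CH2:4]`

Two bonds form, C9-C4 and C7-C5, and no bond breaks. In the same step C9-C6, C2-C7 and C4-C5 each drop to a single bond, and C6-C2 rises to a double bond. The four-carbon chain that takes part is the diene `C=CC(=C)Cl`, labelled `Cl[C:2]([CH:6]=[CH2:9])=[CH2:7]`. Read along the chain, its atoms run C7, C2, C6, C9. C7 and C9 are its two methylene ends, and each carries two hydrogens. C2 and C6 are its inner carbons: C2 carries the chlorine atom, and C6 carries one hydrogen. The second molecule is the alkene `C=C(F)C(=O)OC`, labelled `COC(=O)[C:5](F)=[CH2:4]`, a methyl ester. C4 is its methylene end, with two hydrogens. C5 carries a fluorine atom and the ester group, and it has no hydrogen. All three groups therefore stand directly on reacting atoms: the chlorine on C2, the fluorine and the ester group on C5. At the transition state the reacting atoms form a ring of six atoms; the path is endo and the diene is s-cis.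

The product is `COC(=O)[C@]1(F)CCC=C(Cl)C1`, labelled `COC(=O)[C@@:5]1(F)[CH2:7][C:2](Cl)=[CH:6][CH2:9][CH2:4]1`, a cyclohexene. Its six-membered ring runs C5, C7, C2, C6, C9, C4 and back to C5. The chlorine stays on C2, now an alkene carbon of the ring, with C6 as its alkene partner. The fluorine and the ester group both stay on C5, now a ring carbon with four carbon or fluorine neighbours and no hydrogen, and the stereocentre of the product. C7 is a ring methylene between C5 and C2, one carbon apart from each of the two substituted positions. C9 and C4 are the two remaining ring methylenes, and they link C6 to C5.

As drawn, this reaction is a Diels-Alder reaction; a card of that class is counted over 43 such reactions that we have computed ourselves, each with a path that joins its two ends; all of them are computed here along the path that puts the dienophile's carbonyl, cyano or nitro group endo (under the diene, towards its two inner carbons) and places the carbon that bears it 1,3 to the diene's substituted carbon on the new ring, and pair a 2-substituted open-chain diene with a 1,1-disubstituted alkene. At ωB97M-V/def2-TZVP//B3LYP-D3(BJ)/def2-SVP in the gas phase, all energies are electronic; a barrier counts from the separated molecules. Eight of ten barriers of the card lie between 14.4 kcal/mol and 19.2 kcal/mol; the median is 16.9 kcal/mol. How far such an estimate carries, the members show: left out in turn and given the median of the others, they are missed by 1.6 kcal/mol on the mean; for 63% of them the estimate lies within two kcal/mol. Made without this reaction, the estimate is 16.9 kcal/mol. The barrier from the calculation itself is 19.1 kcal/mol. This barrier lies at the upper edge of the span in which eight of ten of the card's barriers lie. The estimate missed by 2.2 kcal/mol, too low; that is larger than the card's mean error of 1.6 kcal/mol. At the saddle point, for C9-C4 the card's middle eight tenths run from 1.98 Å to 2.11 Å, the card's estimate is 2.04 Å, the calculated length 2.11 Å; for C7-C5 the card's middle eight tenths run from 2.44 Å to 2.68 Å, the card's estimate is 2.56 Å, the calculated length 2.41 Å. Judged by how far the bond changes have come, the transition state is early.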